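`CO[B:4](OC)[CH2:1][C:2]#[CH:7].FC(F)C[CH:8]=[O:6]`

Which bonds have to be made and which broken among the labelled atoms C1, C7, C8, B4 and O6 in `CO[B:4](OC)[CH2:1][C:2]#[CH:7].FC(F)C[CH:8]=[O:6]>>CO[B:4](OC)[O:6][C@@H:8](CC(F)F)[CH:7]=[C:2]=[CH2:1]`?

As drawn, from left to right, this step is a propargylboration of an aldehyde, in which the far end of the triple bond takes the carbonyl carbon over a ring of six.

C7-C8 forms and B4-O6 forms, and C1-B4 breaks.

What are the two molecules on the left? One is a boron compound: B4 carries two methoxy groups and the methylene carbon C1, and C1 is joined to C2, the inner carbon of a terminal triple bond whose far end, C7, bears one hydrogen. The other is an aldehyde: C8 is double-bonded to O6 and bears one hydrogen and a methylene group, and that methylene is joined to a carbon with two fluorines.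

What stands on the right? A single molecule. B4 has three oxygens around it, the two of the methoxy groups and O6, and no carbon. O6 links B4 to C8. C8 is a stereocentre, drawn with one configuration, and carries O6, one hydrogen, the fluorinated chain and C7.

What has become of the carbon chain and the carbonyl group? C1, C2 and C7 form an allene: C2-C1 rises to a double bond, C7-C2, triple on the left, is double on the right, and C1 is a terminal methylene. O6-C8 drops to a single bond.

One set of geometries, optimised at B3LYP-D3(BJ)/def2-SVP, serves both levels; each reaction energy is taken between the separate, relaxed molecules of the two sides; the comparison is of electronic energies in the gas phase.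

At B3LYP-D3(BJ)/def2-SVP this step's reaction energy is -50.7 kcal/mol; at ωB97M-V/def2-TZVP it is -45.9 kcal/mol; the shift is +4.8 kcal/mol.

Within the class, over 34 counted steps, the median shift is +3.8 kcal/mol and eight of ten fall between +2.9 kcal/mol and +4.7 kcal/mol; this step, one of those counted, lies over that span.

As to a further step of the class, the estimate of the reaction energy at ωB97M-V/def2-TZVP is the value at B3LYP-D3(BJ)/def2-SVP plus 3.8 kcal/mol, allowing 0.9 kcal/mol, that span's farthest reach from its median; the margin tells how well the one level can stand in for the other in this class, not how accurate either is.

Applied to this step, the rule turns -50.7 kcal/mol into -46.9 kcal/mol (plus 3.8 kcal/mol); the value computed at ωB97M-V/def2-TZVP is -45.9 kcal/mol; the difference, 1.0 kcal/mol, is outside the margin.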